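The two reactants are `CC[N+:1](=[CH2:8])[O-:6]` and `O=C1OC[CH:7]=[CH:4]1`. In the former, N1 carries an ethyl group, a formal positive charge and a double bond to the unsubstituted methylene carbon C8, while O6 bears the formal negative charge. In the latter, the ring is five-membered and holds an ester group. C4 is bonded directly to the carbonyl carbon of that ester, and C7 is bonded to the ring methylene carbon that carries the ring oxygen. The product `CC[N:1]1[CH2:8][C@@H:4]2C(=O)OC[C@@H:7]2[O:6]1` demands two new bonds: C8-C4 forms and O6-C7 forms. C8-N1 drops to a single bond, and C4-C7 drops to a single bond. The reacting atoms make a ring of five atoms at the endo transition state, and a new five-membered ring ends up fused to the lactone.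

From the structures alone, the forecaster reasoned that the carbonyl group draws electron density out of the carbon-carbon double bond. It reasoned that this should make the alkene a good partner and should bring the barrier below that of a plain alkene. For the reaction energy, the forecaster argued that trading two pi bonds for two sigma bonds should release a large amount of energy. It expected the fused bicyclic frame to give back some of that gain.

An energy needs its convention: the level is ωB97M-V/def2-TZVP//B3LYP-D3(BJ)/def2-SVP in the gas phase and the energies are given in electronic energy, unless something else is named; a barrier is counted from the separated molecules. For the height of the saddle point, the blind forecast of 14.0 kcal/mol for the barrier in electronic energy above the separated molecules at ωB97M-V/def2-TZVP//B3LYP-D3(BJ)/def2-SVP in the gas phase came out 5.1 kcal/mol too high. On the energy balance of the two sides, the blind forecast of -31.0 kcal/mol for the reaction energy in electronic energy between the separate, relaxed molecules of the two sides at ωB97M-V/def2-TZVP//B3LYP-D3(BJ)/def2-SVP in the gas phase came out 3.7 kcal/mol too high.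

The same saddle point can be quoted with other values. With the saddle point and the minima on both sides kept as optimised at B3LYP-D3(BJ)/def2-SVP, the barrier in electronic energy above the separated molecules in the gas phase comes to 3.6 kcal/mol at B3LYP-D3(BJ)/def2-SVP, 11.9 kcal/mol at B3LYP/6-31G(d), 3.2 kcal/mol at B3LYP-D3(BJ)/6-31G(d) and 8.9 kcal/mol at ωB97M-V/def2-TZVP. Against the level of the geometry, going from B3LYP-D3(BJ)/def2-SVP to B3LYP/6-31G(d)//B3LYP-D3(BJ)/def2-SVP, in electronic energy in the gas phase, raises the barrier, counted from the separated molecules, by 8.3 kcal/mol. With the dispersion-corrected variant of that small basis, going from B3LYP-D3(BJ)/def2-SVP to B3LYP-D3(BJ)/6-31G(d)//B3LYP-D3(BJ)/def2-SVP, in electronic energy in the gas phase, moves the barrier, counted from the separated molecules, by 0.4 kcal/mol, which counts as about the same.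

The medium comes next. Going from the gas phase to a conductor-like polarizable continuum model of toluene at B3LYP-D3(BJ)/def2-SVP, in electronic energy, raises the barrier, counted from the separated molecules, by 2.3 kcal/mol. Going from the gas phase to the SMD (solvation model based on density) continuum model of toluene at B3LYP-D3(BJ)/def2-SVP, in electronic energy, raises the barrier, counted from the separated molecules, by 2.5 kcal/mol. For the other solvent, going from the gas phase to a conductor-like polarizable continuum model of acetonitrile at B3LYP-D3(BJ)/def2-SVP, in electronic energy, raises the barrier, counted from the separated molecules, by 4.5 kcal/mol. Going from the gas phase to the SMD (solvation model based on density) continuum model of acetonitrile at B3LYP-D3(BJ)/def2-SVP, in electronic energy, raises the barrier, counted from the separated molecules, by 4.0 kcal/mol.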